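`C[N+:3](C)([C@@H:8](CCCC#N)[CH3:2])[O-:6]>>N#CCCC[CH:8]=[CH2:2].C[N:3](C)[OH:6]`

`C[N+:3](C)([C@@H:8](CCC(F)F)[CH3:2])[O-:6]>>FC(F)CC[CH:8]=[CH2:2].C[N:3](C)[OH:6]`

Read from left to right, both reactions drawn here are of one class: each is a Cope elimination.

One group is exchanged between the two structures: the cyanomethyl member carries a cyanomethyl group at the position where the difluoromethyl member carries a difluoromethyl group. Each reactant is a tertiary amine oxide. Its positively charged nitrogen N3 bears two methyl groups, the negatively charged oxygen O6 and the stereogenic carbon C8. C8 in turn bears a hydrogen, the methyl carbon C2 and a chain of two methylene units, and the exchanged group stands at the end of that chain. It sits on no reacting atom and next to none: two methylene units lie between it and C8. In both members the oxygen O6 takes the hydrogen H2 from C2: H2-O6 forms and H2-C2 breaks. C8-N3 breaks in the same step, and C2-C8 rises to a double bond. The nitrogen-oxygen bond stays in place. Each reaction gives two products. One is a terminal alkene with its double bond between C8 and C2, carrying the chain and the exchanged group. The other is dimethylhydroxylamine, with the former H2 on O6, and it is the same molecule for both members.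

Gaps of 1.0 kcal/mol or less are left uncalled; the zero of both barriers is the reactant at its lowest located minimum; every barrier below is computed at B3LYP-D3(BJ)/def2-SVP in the gas phase; both kinds of energy are computed on one set of geometries, optimised at B3LYP-D3(BJ)/def2-SVP, with the harmonic frequencies from there; 298.15 K and 1 atm, ideal gas, are the conditions of the free energies. In electronic energy the calculation gives 17.4 kcal/mol for the cyanomethyl member and 20.5 kcal/mol for the difluoromethyl member; the cyanomethyl member's is the lower by 3.1 kcal/mol. In free energy one finds a barrier of 13.2 kcal/mol for the cyanomethyl member and of 15.0 kcal/mol for the difluoromethyl member; the gap is 1.8 kcal/mol, and the lower barrier is the cyanomethyl member's. Going from electronic energy to free energy, the barrier of the cyanomethyl member moves by -4.2 kcal/mol, that of the difluoromethyl member by -5.5 kcal/mol; with its sign, as the difluoromethyl member's barrier less the cyanomethyl member's, the gap reads +3.1 kcal/mol and then +1.8 kcal/mol: a move of 1.3 kcal/mol. Taking the counted pairs of the class together, 65 pairs of 82 reactions, the sizes of the moves have these medians: 4.5 kcal/mol for a barrier, 0.9 kcal/mol for a gap; for eight of ten gaps the move is 1.5 kcal/mol or less; of the 57 pairs with a called gap in electronic energy the order is the same in free energy for 46, the other way round for none and too close to call for 11; this pair is one of those counted. Turning to a further pair of the class, the estimate of the gap in free energy is the gap in electronic energy, to within 1.5 kcal/mol in eight cases of ten; against a gap's 0.9 kcal/mol, a barrier's own median move is 4.5 kcal/mol: twice as much or more; what is counted is what the change of the kind of energy does to a pair's gap, not the error of the harmonic treatment. This pair's gap moves by 1.3 kcal/mol, within the allowance of 1.5 kcal/mol; and the order stands: the lower barrier is the cyanomethyl member's in electronic energy and in free energy.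

How often such an estimate holds was counted on some computed cases of the class; for further cases it may hold less often.

Outside that comparison, on the same geometries, the more reliable ωB97M-V/def2-TZVP gives electronic barriers of 26.6 kcal/mol for the cyanomethyl member and 28.4 kcal/mol for the difluoromethyl member. In free energy, by the same corrections as above, they become 22.4 kcal/mol for the cyanomethyl member and 22.9 kcal/mol for the difluoromethyl member, so there the two barriers are too close to rank.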